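The step `Fc1ccc(/[N:8]=[CH:6]/[C:1](C(F)(F)F)=[N+:9]=[N-:3])cc1>>Fc1ccc(-[n:8]2[n:3][n:9][c:1](C(F)(F)F)[cH:6]2)cc1` has a trifluoromethyl group on C1, the diazo carbon, and a para-fluorophenyl group on N8, the imine nitrogen. C6, which links C1 to N8, carries one hydrogen. The chain runs N3, N9, C1, C6, N8, with the terminal diazo nitrogen N3 at one end and N8 at the other. As drawn, from left to right, this step is a ring closure of an alpha-diazoimine to a 1,2,3-triazole. The new bond is N8-N3. The product holds a five-membered ring of three nitrogens and two carbons.

From the structures one would expect the lone pair on N8 to act as the nucleophile and N3 as the electrophile. The forecaster pictured a pericyclic closure of a five-atom chain. The trifluoromethyl group should stabilize the open diazo compound and, the forecaster mistakenly thought, make N3 less willing to accept electron density (this electron-withdrawing group in fact makes N3 more electrophilic), and on the forecaster's reasoning it should push the barrier up. The fluorophenyl group should slightly reduce the nucleophilicity of N8. The forecaster reasoned that the reactant would also have to reach a planar shape with N8 pointed at N3. Rotation about C1-C6 and bending of the diazo unit would then form part of the barrier. The forecaster thought that a high-energy diazo group would give way to a stable ring with strong ring bonds, and that the step would run strongly downhill.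

How high the saddle point lies needs a number. The level is ωB97M-V/def2-TZVP//B3LYP-D3(BJ)/def2-SVP in the gas phase, the energies are given in electronic energy and a barrier is counted from the reactant at its lowest located minimum, unless something else is named. The calculation finds a barrier of 8.5 kcal/mol in electronic energy above the reactant at its lowest located minimum at ωB97M-V/def2-TZVP//B3LYP-D3(BJ)/def2-SVP in the gas phase. On the height of this climb, the blind forecast of 17.0 kcal/mol for the barrier in electronic energy above the reactant at its lowest located minimum at ωB97M-V/def2-TZVP//B3LYP-D3(BJ)/def2-SVP in the gas phase proved 8.5 kcal/mol too high.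

Other kinds of energy can be set beside that electronic value. With zero-point energy, the calculation arrives at a barrier of 8.2 kcal/mol in electronic energy with zero-point energy above the reactant at its lowest located minimum at ωB97M-V/def2-TZVP//B3LYP-D3(BJ)/def2-SVP in the gas phase. The enthalpy counterpart is a barrier of 7.7 kcal/mol in enthalpy above the reactant at its lowest located minimum at ωB97M-V/def2-TZVP//B3LYP-D3(BJ)/def2-SVP in the gas phase. The free energy of activation is the difference in free energy between the saddle point and the reactant, the quantity that transition state theory ties to a rate constant. In the harmonic treatment, the step has a barrier of 8.5 kcal/mol in free energy (harmonic, 1 atm) above the reactant at its lowest located minimum at ωB97M-V/def2-TZVP//B3LYP-D3(BJ)/def2-SVP in the gas phase. Treating the low modes after Grimme gives a barrier of 8.6 kcal/mol in free energy (low modes after Grimme, 1 atm) above the reactant at its lowest located minimum at ωB97M-V/def2-TZVP//B3LYP-D3(BJ)/def2-SVP in the gas phase. The standard state comes next: the harmonic treatment gives a barrier of 8.5 kcal/mol in free energy (harmonic, 1 M) above the reactant at its lowest located minimum at ωB97M-V/def2-TZVP//B3LYP-D3(BJ)/def2-SVP in the gas phase, and the low-mode treatment gives a barrier of 8.6 kcal/mol in free energy (low modes after Grimme, 1 M) above the reactant at its lowest located minimum at ωB97M-V/def2-TZVP//B3LYP-D3(BJ)/def2-SVP in the gas phase.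

Next comes the level of theory. On the geometries optimised at B3LYP-D3(BJ)/def2-SVP, the saddle point's and those of the minima on both sides, the barrier in electronic energy above the reactant at its lowest located minimum in the gas phase comes to 5.9 kcal/mol at B3LYP-D3(BJ)/def2-SVP, 10.5 kcal/mol at M06-2X/def2-TZVP, 8.3 kcal/mol at ωB97X-D/6-311+G(d,p) and 8.5 kcal/mol at ωB97M-V/def2-TZVP. Set against the level of the geometries, in electronic energy in the gas phase, the change from B3LYP-D3(BJ)/def2-SVP to M06-2X/def2-TZVP//B3LYP-D3(BJ)/def2-SVP raises the barrier, counted from the reactant at its lowest located minimum, by 4.6 kcal/mol. The second comparison runs the same way: in electronic energy in the gas phase, the change from B3LYP-D3(BJ)/def2-SVP to ωB97X-D/6-311+G(d,p)//B3LYP-D3(BJ)/def2-SVP raises the barrier, counted from the reactant at its lowest located minimum, by 2.4 kcal/mol.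

The path ends at the triazole `Fc1ccc(-n2cc(C(F)(F)F)nn2)cc1`. The step closes with a reaction energy of -24.4 kcal/mol in electronic energy between the minima at the two ends of the path at ωB97M-V/def2-TZVP//B3LYP-D3(BJ)/def2-SVP in the gas phase. The same path carries a reaction energy of -19.8 kcal/mol in electronic energy between the minima at the two ends of the path at B3LYP-D3(BJ)/def2-SVP in the gas phase. A third figure is a reaction energy of -24.2 kcal/mol in electronic energy between the reactant and the product, each at its lowest located minimum at ωB97M-V/def2-TZVP//B3LYP-D3(BJ)/def2-SVP in the gas phase. The blind forecast of -30.0 kcal/mol for the reaction energy in electronic energy between the reactant and the product, each at its lowest located minimum at ωB97M-V/def2-TZVP//B3LYP-D3(BJ)/def2-SVP in the gas phase proved 5.8 kcal/mol too low.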